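Let us put the step on the board and read it before we talk about energies: `C1CC1[C:8]([CH:6]=[CH2:1])=[CH2:9].CC(=O)OC[CH:2]=[O:7]>>CC(=O)OC[C@H:2]1[CH2:1][CH:6]=[C:8](C2CC2)[CH2:9][O:7]1`. On the four-carbon chain, the cyclopropyl group sits on C8, an inner carbon, and C8 is bonded to the methylene end C9. The other inner carbon, C6, carries one hydrogen and is bonded to the second methylene end, C1. On the aldehyde, the acetoxymethyl group sits on C2, and C2 is double-bonded to O7.

As drawn, from left to right, this step is a hetero-Diels-Alder reaction of a diene with a heterodienophile.

Two bonds form: C1-C2 and C9-O7. As we draw it, C6-C8 rises to a double bond, while C1-C6, C8-C9 and C2-O7 each drop to a single bond. At the saddle point the reacting atoms form a ring of six atoms, and the transition state is exo.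

The saddle point and the minima on both sides were optimised at B3LYP-D3(BJ)/def2-SVP, and every other level here is a single point on those geometries. That leaves us two questions. How high is this saddle point at each level? And what reaction energy does each level assign to the step?

Unless the sentence names something else, read every energy as electronic energy at B3LYP-D3(BJ)/def2-SVP in the gas phase and every barrier as measured from the separated molecules. We start from the geometry's own level, where the calculation gives a barrier of 18.2 kcal/mol above the separated molecules, in electronic energy at B3LYP-D3(BJ)/def2-SVP in the gas phase. Now we change the basis set alone, and the first alternative brings a barrier of 17.6 kcal/mol above the separated molecules, in electronic energy at B3LYP-D3(BJ)/6-31G(d)//B3LYP-D3(BJ)/def2-SVP in the gas phase. The second alternative brings a barrier of 23.6 kcal/mol above the separated molecules, in electronic energy at B3LYP-D3(BJ)/def2-TZVP//B3LYP-D3(BJ)/def2-SVP in the gas phase. Next we change the functional and write down what each new level assigns to our saddle point. One of them gives a barrier of 24.6 kcal/mol above the separated molecules, in electronic energy at M06-2X/6-311+G(d,p)//B3LYP-D3(BJ)/def2-SVP in the gas phase. The last of them gives a barrier of 16.6 kcal/mol above the separated molecules, in electronic energy at PBE0-D3(BJ)/def2-SVP//B3LYP-D3(BJ)/def2-SVP in the gas phase.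

Now we turn to the two ends of the step and take the levels in the same order. We begin with a reaction energy of -30.4 kcal/mol between the separate, relaxed molecules of the two sides, in electronic energy at B3LYP-D3(BJ)/def2-SVP in the gas phase. The next entry on the board is a reaction energy of -30.1 kcal/mol between the separate, relaxed molecules of the two sides, in electronic energy at B3LYP-D3(BJ)/6-31G(d)//B3LYP-D3(BJ)/def2-SVP in the gas phase. Beneath it we write a reaction energy of -22.0 kcal/mol between the separate, relaxed molecules of the two sides, in electronic energy at B3LYP-D3(BJ)/def2-TZVP//B3LYP-D3(BJ)/def2-SVP in the gas phase. Then comes a reaction energy of -29.6 kcal/mol between the separate, relaxed molecules of the two sides, in electronic energy at M06-2X/6-311+G(d,p)//B3LYP-D3(BJ)/def2-SVP in the gas phase. The column closes with a reaction energy of -38.6 kcal/mol between the separate, relaxed molecules of the two sides, in electronic energy at PBE0-D3(BJ)/def2-SVP//B3LYP-D3(BJ)/def2-SVP in the gas phase.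

How far does each level stand from the geometry's own level for the barrier? We begin with the first alternative basis set. Set against B3LYP-D3(BJ)/def2-SVP, B3LYP-D3(BJ)/6-31G(d)//B3LYP-D3(BJ)/def2-SVP moves the barrier, counted from the separated molecules, by 0.6 kcal/mol: the two values count as about the same; both barriers are in electronic energy in the gas phase. What about the second one? Set against B3LYP-D3(BJ)/def2-SVP, B3LYP-D3(BJ)/def2-TZVP//B3LYP-D3(BJ)/def2-SVP raises the barrier, counted from the separated molecules, by 5.4 kcal/mol; both barriers are in electronic energy in the gas phase. We move on to the other two functionals. Set against B3LYP-D3(BJ)/def2-SVP, M06-2X/6-311+G(d,p)//B3LYP-D3(BJ)/def2-SVP raises the barrier, counted from the separated molecules, by 6.4 kcal/mol; both barriers are in electronic energy in the gas phase. One level remains on the board. Set against B3LYP-D3(BJ)/def2-SVP, PBE0-D3(BJ)/def2-SVP//B3LYP-D3(BJ)/def2-SVP lowers the barrier, counted from the separated molecules, by 1.6 kcal/mol; both barriers are in electronic energy in the gas phase.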